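`C[C:8](=O)[NH:3]/[C:7](C)=[N:2]/O`

Four atoms make up the ring in which the bonds change at the saddle point: C8, N3, C7 and N2. In the reactant `C[C:8](=O)[NH:3]/[C:7](C)=[N:2]/O` the acetyl carbon C8 is bonded to N3, the nitrogen that carries a hydrogen. N3 is joined to C7, which bears a methyl group and a double bond to N2, and N2 carries the hydroxyl group. In the product `[H]/[N:3]=[C:7](\C)[N:2](O)[C:8](C)=O` the acetyl group stands on N2. The bond C8-N2 forms and the bond N3-C8 breaks. Within the amidine unit, N3-C7 rises to a double bond and C7-N2 drops to a single bond. The hydrogen stays on N3 and the hydroxyl group stays on N2, so the step is a shift of the acetyl group from one nitrogen of the unit to the other, with C7 between them.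

How high is the barrier of such a shift through a ring of four atoms? Are the two isomers apart in energy? How much does each number move when the level changes? A convention comes first: unless something else is named, an energy here is an electronic energy at B3LYP-D3(BJ)/def2-SVP in the gas phase, and a barrier is counted from the minimum at the reactant end of the path. The saddle point and both minima were optimised at that level, and the calculation gives a barrier of 41.3 kcal/mol in electronic energy above the minimum at the reactant end of the path at B3LYP-D3(BJ)/def2-SVP in the gas phase. For the balance between the two isomers it gives a reaction energy of -0.3 kcal/mol in electronic energy between the minima at the two ends of the path at B3LYP-D3(BJ)/def2-SVP in the gas phase.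

The other levels are single points on these geometries. The same functional and basis set, now lacking the dispersion term, come next, and the calculation gives a barrier of 41.8 kcal/mol in electronic energy above the minimum at the reactant end of the path at B3LYP/def2-SVP//B3LYP-D3(BJ)/def2-SVP in the gas phase. Against the geometry's own level, going from B3LYP-D3(BJ)/def2-SVP to B3LYP/def2-SVP//B3LYP-D3(BJ)/def2-SVP, in electronic energy in the gas phase, moves the barrier, counted from the minimum at the reactant end of the path, by 0.5 kcal/mol, which counts as about the same. The balance of the isomers comes out as a reaction energy of 0.8 kcal/mol in electronic energy between the minima at the two ends of the path at B3LYP/def2-SVP//B3LYP-D3(BJ)/def2-SVP in the gas phase.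

A second functional follows, and with it a second basis set; the calculation gives a barrier of 42.0 kcal/mol in electronic energy above the minimum at the reactant end of the path at M06-2X/def2-TZVP//B3LYP-D3(BJ)/def2-SVP in the gas phase. Here going from B3LYP-D3(BJ)/def2-SVP to M06-2X/def2-TZVP//B3LYP-D3(BJ)/def2-SVP, in electronic energy in the gas phase, moves the barrier, counted from the minimum at the reactant end of the path, by 0.7 kcal/mol, which counts as about the same. Between the isomers it gives a reaction energy of 0.0 kcal/mol in electronic energy between the minima at the two ends of the path at M06-2X/def2-TZVP//B3LYP-D3(BJ)/def2-SVP in the gas phase.

A third functional keeps that second basis set, and the calculation gives a barrier of 40.6 kcal/mol in electronic energy above the minimum at the reactant end of the path at ωB97M-V/def2-TZVP//B3LYP-D3(BJ)/def2-SVP in the gas phase. Between the isomers it gives a reaction energy of 0.3 kcal/mol in electronic energy between the minima at the two ends of the path at ωB97M-V/def2-TZVP//B3LYP-D3(BJ)/def2-SVP in the gas phase. As for the barrier, going from B3LYP-D3(BJ)/def2-SVP to ωB97M-V/def2-TZVP//B3LYP-D3(BJ)/def2-SVP, in electronic energy in the gas phase, moves the barrier, counted from the minimum at the reactant end of the path, by 0.7 kcal/mol, which counts as about the same.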